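Student: Which number is "the barrier" of this step, when one saddle point can be quoted in so many ways?

Tutor: Start with the drawing: `C1CC12[CH:9]=[CH:4][CH:8]=[CH:3]2.C1CC1[CH:5]=[S:7]>>C1CC1[C@H:5]1[C@H:9]2C3(CC3)[C@H:3]([CH:8]=[CH:4]2)[S:7]1`. In the five-membered ring, C9 and C3 are both bonded to a ring carbon that also belongs to a cyclopropane ring. On the partner, C5 carries a cyclopropyl group and a hydrogen and is doubly bonded to S7. Reading across the arrow, C9-C5 forms and C3-S7 forms. C5-S7 drops to a single bond, C9-C4 drops to a single bond, C8-C3 drops to a single bond, and C4-C8 rises to a double bond. At the saddle point the reacting atoms form a ring of six atoms, in the exo arrangement.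

As drawn, from left to right, this step is a hetero-Diels-Alder reaction of a diene with a thiocarbonyl compound.

How high does the saddle point stand above the two molecules, and how far does that number move with the kind of energy, the level and the medium?

Unless something else is named, barriers are counted from the separated molecules and given in electronic energy, in the gas phase, at ωB97M-V/def2-TZVP//B3LYP-D3(BJ)/def2-SVP. For this saddle point the calculation gives a barrier of 10.1 kcal/mol at ωB97M-V/def2-TZVP//B3LYP-D3(BJ)/def2-SVP in the gas phase, in electronic energy, above the separated molecules.

Now take one kind of energy at a time. Next comes a barrier of 11.5 kcal/mol at ωB97M-V/def2-TZVP//B3LYP-D3(BJ)/def2-SVP in the gas phase, in electronic energy with zero-point energy, above the separated molecules. Enthalpy brings a barrier of 10.9 kcal/mol at ωB97M-V/def2-TZVP//B3LYP-D3(BJ)/def2-SVP in the gas phase, in enthalpy, above the separated molecules. Free energy brings a barrier of 24.4 kcal/mol at ωB97M-V/def2-TZVP//B3LYP-D3(BJ)/def2-SVP in the gas phase, in free energy (harmonic, 1 atm), above the separated molecules.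

The treatment of low modes after Grimme places each vibration's entropy between that of a harmonic oscillator and that of a free rotor, the softer vibrations lying closer to the rotor, while zero-point energy and enthalpy stay harmonic. With that treatment the value is a barrier of 24.8 kcal/mol at ωB97M-V/def2-TZVP//B3LYP-D3(BJ)/def2-SVP in the gas phase, in free energy (low modes after Grimme, 1 atm), above the separated molecules. The other standard state gives a barrier of 22.5 kcal/mol at ωB97M-V/def2-TZVP//B3LYP-D3(BJ)/def2-SVP in the gas phase, in free energy (harmonic, 1 M), above the separated molecules. With the Grimme treatment it is a barrier of 22.9 kcal/mol at ωB97M-V/def2-TZVP//B3LYP-D3(BJ)/def2-SVP in the gas phase, in free energy (low modes after Grimme, 1 M), above the separated molecules.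

What do other levels make of the same geometries? Keeping the structures of the saddle point and of the minima on both sides as B3LYP-D3(BJ)/def2-SVP gave them, the barrier in electronic energy above the separated molecules in the gas phase is 5.0 kcal/mol at B3LYP-D3(BJ)/def2-SVP, 8.9 kcal/mol at B3LYP-D3(BJ)/def2-TZVP, 5.8 kcal/mol at PBE0-D3(BJ)/def2-TZVP, 9.1 kcal/mol at ωB97X-D/def2-SVP and 10.1 kcal/mol at ωB97M-V/def2-TZVP.

Set against the geometry's own level, in electronic energy in the gas phase, the change from B3LYP-D3(BJ)/def2-SVP to B3LYP-D3(BJ)/def2-TZVP//B3LYP-D3(BJ)/def2-SVP raises the barrier, counted from the separated molecules, by 3.9 kcal/mol. Next, in electronic energy in the gas phase, the change from B3LYP-D3(BJ)/def2-SVP to PBE0-D3(BJ)/def2-TZVP//B3LYP-D3(BJ)/def2-SVP moves the barrier, counted from the separated molecules, by 0.8 kcal/mol: the two values count as about the same. Finally, in electronic energy in the gas phase, the change from B3LYP-D3(BJ)/def2-SVP to ωB97X-D/def2-SVP//B3LYP-D3(BJ)/def2-SVP raises the barrier, counted from the separated molecules, by 4.1 kcal/mol.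

The medium comes last. Take one solvent: going from the gas phase to a conductor-like polarizable continuum model of acetonitrile at B3LYP-D3(BJ)/def2-SVP, in electronic energy, moves the barrier, counted from the separated molecules, by 0.8 kcal/mol: the two values count as about the same. With its other model, going from the gas phase to the SMD (solvation model based on density) continuum model of acetonitrile at B3LYP-D3(BJ)/def2-SVP, in electronic energy, raises the barrier, counted from the separated molecules, by 2.4 kcal/mol. For the second solvent, going from the gas phase to a conductor-like polarizable continuum model of toluene at B3LYP-D3(BJ)/def2-SVP, in electronic energy, moves the barrier, counted from the separated molecules, by 0.5 kcal/mol: the two values count as about the same. And with its other model, going from the gas phase to the SMD (solvation model based on density) continuum model of toluene at B3LYP-D3(BJ)/def2-SVP, in electronic energy, raises the barrier, counted from the separated molecules, by 2.1 kcal/mol.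

Where does the step lead? The step has a -16.8 kcal/mol reaction energy at B3LYP-D3(BJ)/def2-SVP in the gas phase, in electronic energy, between the minima at the two ends of the path. The calculation also finds a -22.2 kcal/mol reaction energy at ωB97M-V/def2-TZVP//B3LYP-D3(BJ)/def2-SVP in the gas phase, in electronic energy, between the minima at the two ends of the path.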